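I start with the drawing. Here is the step: `c1coc(/[N:3]=[CH:9]/[C:1]2=[C:4]([CH3:6])CCC2)c1>>c1coc([NH:3]/[CH:9]=[C:1]2/CCC[C:4]2=[CH2:6])c1`. N3 carries the furan ring on one side, joined through a ring carbon, and it is double-bonded to C9. C9 carries one hydrogen and is joined to C1. C1 is double-bonded to C4. C4 carries the methyl carbon C6, and C6 carries H6. The carbocycle in the drawing has five members. On the right, the former H6 stands on N3. So I commit to the drawn changes: N3-H6 forms and C6-H6 breaks. C6-C4 rises to a double bond. C1-C9 rises to a double bond. C4-C1 drops to a single bond. C9-N3 drops to a single bond. The chain from C6 to N3 runs through C4, C1 and C9, and H6 goes from one end of that chain to the other.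

As drawn, from left to right, this step is a [1,5] sigmatropic shift of hydrogen from a methyl group, cis to the imine carbon and facing the lone pair of nitrogen, to the nitrogen of a 1-azadiene, giving a dienamine.

Now I fix the ground. The saddle point and the minima on both sides were optimised at B3LYP-D3(BJ)/def2-SVP in the gas phase. Every other level here is a single point on those geometries.

How high is the barrier? What is the reaction energy? How far do these numbers differ from level to level? I take the geometry's own level before any other. Unless something else is named, an energy here is an electronic energy at B3LYP-D3(BJ)/def2-SVP in the gas phase and a barrier is counted from the reactant at its lowest located minimum. For the passage of H6, the calculation has a barrier that comes to 31.8 kcal/mol above the reactant at its lowest located minimum, in electronic energy at B3LYP-D3(BJ)/def2-SVP in the gas phase. Between the two end structures stands a reaction energy that comes to 10.9 kcal/mol between the reactant and the product, each at its lowest located minimum, in electronic energy at B3LYP-D3(BJ)/def2-SVP in the gas phase.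

Next I change the basis set and keep everything else. This single point has a barrier that comes to 35.7 kcal/mol above the reactant at its lowest located minimum, in electronic energy at B3LYP-D3(BJ)/6-31G(d)//B3LYP-D3(BJ)/def2-SVP in the gas phase. Going from B3LYP-D3(BJ)/def2-SVP to B3LYP-D3(BJ)/6-31G(d)//B3LYP-D3(BJ)/def2-SVP, in electronic energy in the gas phase, raises the barrier, counted from the reactant at its lowest located minimum, by 3.9 kcal/mol. The two end structures now give a reaction energy that comes to 15.7 kcal/mol between the reactant and the product, each at its lowest located minimum, in electronic energy at B3LYP-D3(BJ)/6-31G(d)//B3LYP-D3(BJ)/def2-SVP in the gas phase.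

One level remains, and it changes both functional and basis set. Its single point has a barrier that comes to 34.8 kcal/mol above the reactant at its lowest located minimum, in electronic energy at M06-2X/def2-TZVP//B3LYP-D3(BJ)/def2-SVP in the gas phase. Going from B3LYP-D3(BJ)/def2-SVP to M06-2X/def2-TZVP//B3LYP-D3(BJ)/def2-SVP, in electronic energy in the gas phase, raises the barrier, counted from the reactant at its lowest located minimum, by 3.0 kcal/mol. For the two end structures I have a reaction energy that comes to 10.0 kcal/mol between the reactant and the product, each at its lowest located minimum, in electronic energy at M06-2X/def2-TZVP//B3LYP-D3(BJ)/def2-SVP in the gas phase.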